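Which bonds change in the step `COC[C:7](=[CH2:1])[N-:4][N+:2]#[C:5]c1ccccc1>>COC[C:7]1=[N:4][N:2]=[C:5](c2ccccc2)[CH2:1]1`, and how high is its barrier?

On the left, C7 bears a methoxymethyl group, is doubly bonded to the methylene carbon C1 and is singly bonded to N4. C5 bears a phenyl group and is triply bonded to N2. N4 and N2 are singly bonded to each other, so the five atoms C1, C7, N4, N2 and C5 form an open chain, with the methylene carbon C1 at one end and the phenyl-bearing C5 at the other. N4 carries a formal negative charge and N2 a formal positive charge, which leaves the molecule neutral overall.

The step drawn here, read from left to right, is a 1,5-electrocyclisation of an N-vinyl nitrile imine.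

The two end atoms of the chain are the ones that join. The new bond is C5-C1, and it closes the chain into a ring. The remaining changes lie along the chain itself. C7-C1 drops to a single bond, N4-C7 rises to a double bond, and C5-N2 drops to a double bond. N4-N2 is drawn as a single bond on both sides. Every atom of the chain keeps the neighbours it had, and C5 and C1 each take on one another as a further neighbour. The methoxymethyl group stays on C7, the phenyl group stays on C5, and C1 carries two hydrogens on both sides. What is new in the product is a five-membered ring holding two adjacent nitrogens, with C1 as a methylene between C7 and C5 and every ring atom formally uncharged.

Both barriers count from the reactant at its lowest located minimum, at B3LYP-D3(BJ)/def2-SVP in the gas phase, with geometries and harmonic frequencies of that level; in this class one molecule passes through the saddle point. Added here is the change in zero-point energy, the energy that a molecule's vibrations keep even at absolute zero. A correction of -0.9 kcal/mol leads from 18.4 kcal/mol in electronic energy to 17.5 kcal/mol with zero-point energy. 99 reactions counted for the class: a median correction of -0.7 kcal/mol, four in five between -0.8 kcal/mol and -0.5 kcal/mol. For a further reaction of the class: its electronic barrier less 0.7 kcal/mol, margin 0.2 kcal/mol: enough in at least four of five counted reactions. Here: 18.4 kcal/mol less 0.7 kcal/mol leaves 17.7 kcal/mol, against 17.5 kcal/mol computed: 0.2 kcal/mol apart, inside the margin.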